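`CO[B:7](OC)[CH2:6]/[CH:9]=[CH:3]/Cl.c1csc([CH:8]=[O:4])c1`

I start with the ring of six atoms in which the bonds change, a chair at the transition state. I name its atoms in turn: B7, C6, C9, C3, C8, O4, and back to B7. The reaction as drawn is `CO[B:7](OC)[CH2:6]/[CH:9]=[CH:3]/Cl.c1csc([CH:8]=[O:4])c1>>CO[B:7](OC)[O:4][C@H:8](c1cccs1)[C@H:3](Cl)[CH:9]=[CH2:6]`. As drawn, from left to right, this step is an allylboration of an aldehyde.

Now I read the structures, one at a time. The boron compound is `CO[B:7]([CH2:6]/[CH:9]=[CH:3]/Cl)OC`. In it, B7 carries two methoxy groups and the methylene carbon C6. C6 is joined to C9, C9 is doubly bonded to C3, and C3 holds the chlorine. The other molecule is `[O:4]=[CH:8]c1cccs1`. Its aldehyde group hangs on a ring of five atoms, one of them sulfur. In that group, C8 is the carbon and O4 the oxygen, doubly bonded to each other.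

Two links of my ring are missing in the separate molecules: C3 to C8, and O4 to B7. So I write down the changes. C3-C8 forms. B7-O4 forms. C6-B7 breaks. That makes two bonds formed and one broken. The remaining links change their order. C9-C6 rises to a double bond. C3-C9 drops to a single bond. O4-C8 drops to a single bond.

I check this against the right side, `[CH2:6]=[CH:9][C@@H:3](Cl)[C@H:8]([O:4][B:7](OC)OC)c1cccs1`. Boron holds three oxygens: those of the two methoxy groups and O4. C6 is a terminal methylene. C3 still has its chlorine, C8 still has its sulfur ring, and both are stereocentres as drawn. The inventory stands.

Three questions stay open. Where on the path does the transition state lie? How high is it? Do the bonds change together or one after the other?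

I fix my terms now. What follows is electronic energy at B3LYP-D3(BJ)/def2-SVP in the gas phase wherever nothing else is named, with each barrier counted from the complex of the two partners. The bond orders are of Wiberg's kind, in the IAO basis.

I follow three distances: the gap between C3 and C8, the contact between B7 and O4, and the bond that holds C6 on boron. At 1% of the stretch of the path in which the bonds change the electronic energy at B3LYP-D3(BJ)/def2-SVP in the gas phase is 4.4 kcal/mol above the complex of the two partners, with C3-C8 at 2.94 Å (bond order 0.02), B7-O4 at 2.19 Å (0.16), C6-B7 at 1.61 Å (0.90).

Next I look for the top of the climb. The transition state lies at 59% of the stretch of the path in which the bonds change. Judged by how far the bond changes have come, the transition state is central. Now for its height. The calculation gives the climb as a barrier in electronic energy above the complex of the two partners at B3LYP-D3(BJ)/def2-SVP in the gas phase that comes to 15.0 kcal/mol. Beside it stands a barrier in electronic energy above the complex of the two partners at ωB97M-V/def2-TZVP//B3LYP-D3(BJ)/def2-SVP in the gas phase that comes to 19.9 kcal/mol.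

Now I take up the sequence, starting at boron, where one bond is made and one is broken. Along the path B7-O4 changes before C6-B7. I turn to the bond at boron and the new carbon-carbon bond. Along the path C6-B7 and C3-C8 change together. I also want the whole profile in one word. The path has a single stage.

I go on to the far side of the saddle point and look at the same three distances again. At 75% of the stretch of the path in which the bonds change the electronic energy at B3LYP-D3(BJ)/def2-SVP in the gas phase is 7.1 kcal/mol above the complex of the two partners, with C3-C8 at 1.90 Å (bond order 0.69), B7-O4 at 1.42 Å (0.95), C6-B7 at 2.10 Å (0.25). The point at 75% of that stretch is not the path's end: its energy stands 31.5 kcal/mol above the minimum at the product end of the path. The step carries a reaction energy of -24.4 kcal/mol in electronic energy between the minima at the two ends of the path at B3LYP-D3(BJ)/def2-SVP in the gas phase.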